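Which bonds change when this beta-lactam comes apart, and how high is its barrier?

Good question, and the place to start is with what sits on each atom that reacts, in the step as drawn: `C[N:2]1[C:9](=O)[CH2:5][C@H:1]1c1cccc(F)c1>>C[N:2]=[C:9]=O.Fc1cccc([CH:1]=[CH2:5])c1`. N2 carries a methyl group. C9 carries the carbonyl oxygen. C5 is a methylene carbon with its two hydrogens. C1 carries one hydrogen and an aryl ring, a phenyl group with a fluorine meta to the point of attachment. The step drawn here, read from left to right, is a [2+2] cycloreversion of a beta-lactam to an alkene and an isocyanate.

Now take the molecules one at a time. The reactant, `C[N:2]1[C:9](=O)[CH2:5][C@H:1]1c1cccc(F)c1`, is a four-membered cyclic amide, and its ring holds one nitrogen and three carbons. Go round it by the labels: N2 is bonded to C9, C9 to C5, C5 to C1, and C1 back to N2. So N2-C9 is the amide bond of the ring, and C1 is a stereocentre as drawn. On the right stand two molecules, methyl isocyanate, `CN=C=O`, and meta-fluorostyrene, `C=Cc1cccc(F)c1`.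

Compare the two sides bond by bond. Two bonds break, C5-C9 and C1-N2, and they lie on opposite sides of the ring. The other two ring bonds remain: C5-C1 rises to a double bond, and N2-C9 rises to a double bond. The carbon-oxygen double bond at C9 stands on both sides, and no bond to the methyl group or to the fluorine changes. In the products, C9 bears two double bonds, one to N2 and one to oxygen, and N2 bears the methyl group as its one other substituent. C1 is now an alkene carbon bearing its hydrogen and the aryl ring, and C5 is the alkene's terminal methylene.

Both barriers count from the reactant at its lowest located minimum, at B3LYP-D3(BJ)/def2-SVP in the gas phase, with geometries and harmonic frequencies of that level; in this class one molecule passes through the saddle point. Added here is the change in zero-point energy, the energy that a molecule's vibrations keep even at absolute zero. The barrier goes from 49.3 kcal/mol in electronic energy to 46.8 kcal/mol with zero-point energy: by -2.5 kcal/mol. In the 43 reactions counted for this class the median correction is -3.3 kcal/mol, four in five from -3.5 kcal/mol to -2.5 kcal/mol. Among these reactions a correction of -3.3 kcal/mol brought the electronic barrier to the one with zero-point energy, within a margin of 0.8 kcal/mol, in at least four cases in five. What the median correction gives here, 46.0 kcal/mol, misses the computed 46.8 kcal/mol by 0.8 kcal/mol: inside the margin.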